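`C[N+:6](C)([C@@H:5](c1ccccc1F)[CH:3]=[CH2:4])[O-:7]>>C[N:6](C)[O:7][CH2:4]/[CH:3]=[CH:5]/c1ccccc1F`

`COC(OC)[C@H:5]([CH:3]=[CH2:4])[N+:6](C)(C)[O-:7]>>COC(OC)/[CH:5]=[CH:3]/[CH2:4][O:7][N:6](C)C`

As drawn, from left to right, either reaction is a [2,3]-Meisenheimer rearrangement of an allylic amine oxide.

The single change between the two structures is the group on C5. The 2-fluorophenyl member carries an aromatic ring there, with fluorine on the ring carbon next to the point of attachment; the dimethoxymethyl member carries a carbon bearing one hydrogen and two methoxy groups. The rest of the two reactants is identical. In each, N6 bears the formal positive charge and has four neighbours: two methyl groups, C5 and O7, which bears the formal negative charge. C5 is a stereocentre, bonded to N6, the varied group, one hydrogen and C3, and C3 is joined by a double bond to the terminal methylene carbon C4. In both reactions C4-O7 forms and C5-N6 breaks. C4-C3 drops to a single bond and C3-C5 rises to a double bond. The varied group stands directly on C5, an atom of the bond that breaks. Each product is neutral and open-chained: N6 keeps its two methyl groups and is bonded to O7, O7 to C4, and C4 to C3. The new double bond is drawn trans, and the varied group sits at its far end, on C5.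

Electronic energy and the level B3LYP-D3(BJ)/def2-SVP apply to every barrier here; the zero of both barriers is the reactant at its lowest located minimum; at 1.0 kcal/mol or less a gap counts as too close to call; both media use one set of geometries, optimised in the gas phase.

The 2-fluorophenyl member comes to a barrier of 6.3 kcal/mol in the gas phase, the dimethoxymethyl member to one of 8.9 kcal/mol; the 2-fluorophenyl member's is the lower by 2.6 kcal/mol.

The barriers in a conductor-like polarizable continuum model of acetonitrile are 8.2 kcal/mol for the 2-fluorophenyl member and 13.2 kcal/mol for the dimethoxymethyl member: the two lie 5.0 kcal/mol apart, and the 2-fluorophenyl member has the lower barrier.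

With the change of medium the 2-fluorophenyl member's barrier moves by +1.9 kcal/mol and the dimethoxymethyl member's by +4.3 kcal/mol: the gap (the dimethoxymethyl member's barrier less the 2-fluorophenyl member's) goes from +2.6 kcal/mol to +5.0 kcal/mol and so moves by 2.4 kcal/mol.

With 128 pairs of 81 reactions of this class counted, 4.5 kcal/mol is the median size of a barrier's move and 0.8 kcal/mol that of a gap's; eight of ten gaps move by 1.3 kcal/mol or less; of the 64 pairs with a called gap in the gas phase the order is the same in the conductor-like model of acetonitrile for 56, the other way round for none and too close to call for 8; the class's count takes in this pair too.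

For a further pair of this class, the gap in the conductor-like model of acetonitrile is estimated as the gap in the gas phase, plus or minus 1.3 kcal/mol in eight cases of ten; a barrier by itself moves by 4.5 kcal/mol in the median, at least twice as far as a gap (0.8 kcal/mol); how true the continuum model is lies outside these numbers.

Here the gap moves by 2.4 kcal/mol, which is beyond the allowance of 1.3 kcal/mol; and the order stands: the lower barrier is the 2-fluorophenyl member's in the gas phase and in the conductor-like model of acetonitrile.

How often such an estimate holds was counted on some computed cases of the class; for further cases it may hold less often.

On the same geometries the more reliable ωB97M-V/def2-TZVP gives gas-phase barriers of 15.7 kcal/mol for the 2-fluorophenyl member and 19.9 kcal/mol for the dimethoxymethyl member.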